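`C[n:3]1[n:4][n:1][c:2](CC2CCCC2)[n:9]1`

C2-N1 and N3-N4 are the bonds to look at in `C[n:3]1[n:4][n:1][c:2](CC2CCCC2)[n:9]1>>C[N-:3][N+:9]#[C:2]CC1CCCC1.[N:4]#[N:1]`. The step drawn here, read from left to right, is a loss of dinitrogen from a 2,5-disubstituted tetrazole to a nitrile imine.

The reactant, `C[n:3]1[n:4][n:1][c:2](CC2CCCC2)[n:9]1`, has a five-membered ring of four nitrogens and one carbon. Going round that ring from the nitrogen with the methyl group, the atoms are N3, N4, N1, C2 and N9, and N9 is bonded back to N3. N4, N1 and N9 bear no substituent: each is bonded to its two ring neighbours alone. C2 stands between N1 and N9 and bears the side chain, a methylene group that leads on to a cyclopentane ring. None of the bonds in that side chain changes, and neither does the bond from N3 to its methyl group.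

Two bonds of the tetrazole ring break, C2-N1 and N3-N4. These two lie on either side of the pair N1 and N4, which are bonded to each other, so breaking both cuts that pair out of the ring as one piece. No bond forms between atoms that are apart in the reactant, and all the atoms of the ring stay with one of the two products.

The pair leaves as dinitrogen, `[N:4]#[N:1]`, with N4-N1 drawn as a triple bond. The other product, `C[N-:3][N+:9]#[C:2]CC1CCCC1`, is an open chain in which the tetrazole ring is gone. New in it are the triple bond C2-N9, a positive formal charge on N9, and a negative formal charge on N3, which is now bonded to N9 and its methyl group alone.

B3LYP-D3(BJ)/def2-SVP for energies, geometries and harmonic frequencies alike, an ideal gas at 298.15 K and 1 atm; in this class one molecule passes through the saddle point, and barriers count from the reactant at its lowest located minimum. The Gibbs free energy of activation is the electronic barrier plus the changes in zero-point energy and thermal enthalpy, plus the entropy term, which is minus the temperature times the change in entropy. In electronic energy 43.3 kcal/mol, in free energy 39.4 kcal/mol: this reaction's correction comes to -3.9 kcal/mol. The entropy term alone comes to -0.8 kcal/mol: a single molecule keeps its translation and nearly all its rotation on the way to the saddle point. Over 197 counted reactions of the class: a median of -4.7 kcal/mol, -5.0 kcal/mol to -4.1 kcal/mol for four in five; here it lies over that range. Among these reactions a correction of -4.7 kcal/mol brought the electronic barrier to the one in free energy, within a margin of 0.6 kcal/mol, in at least four cases in five. 43.3 kcal/mol less 4.7 kcal/mol leaves 38.6 kcal/mol; computed: 39.4 kcal/mol; the gap, 0.8 kcal/mol, lies outside the margin.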